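The task is to trace the step `O=[S:8]1(=O)[CH2:9][CH:4]=[CH:3][CH:10]=[C:5](c2cccnc2)[CH2:7]1>>O=[S:8]=O.c1cncc([C:5](/[CH:10]=[CH:3]\[CH:4]=[CH2:9])=[CH2:7])c1` along its path, from the reactant end to the product end, and to say which bonds change, where the transition state lies and how high the barrier is.

The reactant `O=[S:8]1(=O)[CH2:9][CH:4]=[CH:3][CH:10]=[C:5](c2cccnc2)[CH2:7]1` is a seven-membered ring. S8 sits in that ring and carries two oxygen atoms, and its two ring neighbours are C9 and C7. Both neighbours are methylene groups. Next to C9 stands C4, a ring carbon with one hydrogen that is drawn double to C3. Next to C7 stands C5, which carries the pyridine ring and is drawn double to C10. C3 and C10 are joined by a bond drawn single, so the ring holds a pair of double bonds in a row between the two methylene groups.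

On the right of the arrow stand two species: `O=[S:8]=O` and the open chain `[CH2:9]=[CH:4]/[CH:3]=[CH:10]\[C:5](=[CH2:7])c1cccnc1`. The drawing demands two breaks: C9-S8 breaks and C7-S8 breaks. In the chain, C9-C4 rises to a double bond, C3-C10 rises to a double bond and C5-C7 rises to a double bond, while C4-C3 drops to a single bond and C10-C5 drops to a single bond. The chain keeps the pyridine ring on C5. The step drawn here, read from left to right, is a cheletropic loss of sulfur dioxide from a 2,7-dihydrothiepine 1,1-dioxide to a hexa-1,3,5-triene whose middle double bond is cis along the chain.

For what comes next, energies are given in electronic energy at B3LYP-D3(BJ)/def2-SVP in the gas phase, unless something else is named, and a barrier is counted from the minimum at the reactant end of the path. The charges are IAO charges and the bond orders are of Wiberg's kind, in the IAO basis.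

The two bonds to watch at S8 are C9-S8 and C7-S8. At 24% of the stretch of the path in which the bonds change the electronic energy at B3LYP-D3(BJ)/def2-SVP in the gas phase is 13.9 kcal/mol above the minimum at the reactant end of the path, with C9-S8 at 2.22 Å (bond order 0.48), C7-S8 at 1.92 Å (0.66).

Where does the transition state lie? The transition state comes at 54% of the stretch of the path in which the bonds change. How far have the bond changes come there? Judged by how far the bond changes have come at the transition state, 65% on average (under 40% early, over 60% late), the transition state is late; the per cent of the stretch says where it lies on the way, which is another measure. How high is that saddle point? The calculation gives a 21.2 kcal/mol barrier in electronic energy above the minimum at the reactant end of the path at B3LYP-D3(BJ)/def2-SVP in the gas phase. Beside it stands a 38.2 kcal/mol barrier in electronic energy above the minimum at the reactant end of the path at ωB97M-V/def2-TZVP//B3LYP-D3(BJ)/def2-SVP in the gas phase.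

Do C9-S8 and C7-S8 break together or one after the other? Along the path C7-S8 lags behind C9-S8. In the calculation, C9-S8 reaches half of its change at 35% of the stretch of the path in which the bonds change, and C7-S8 reaches half of its change at 52% of that stretch. The path runs in one stage.

Back at S8, the bonds to look at are still C9-S8 and C7-S8. At 76% of the stretch of the path in which the bonds change the electronic energy at B3LYP-D3(BJ)/def2-SVP in the gas phase is 18.8 kcal/mol above the minimum at the reactant end of the path, with C9-S8 at 2.77 Å (bond order 0.06), C7-S8 at 2.48 Å (0.18). The point at 76% of that stretch is not the path's end: its energy stands 8.3 kcal/mol above the minimum at the product end of the path. The step has a 10.5 kcal/mol reaction energy in electronic energy between the minima at the two ends of the path at B3LYP-D3(BJ)/def2-SVP in the gas phase. B3LYP-D3(BJ)/def2-SVP puts this step's reaction energy too low: on the same geometries ωB97M-V/def2-TZVP gives +21.5 kcal/mol.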